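Two reactions are set side by side here, and they differ in one group. In the trifluoromethyl member, `FC(F)(F)[C:8]#[N+:4][S-:3].N#CC/[N:2]=[CH:7]/c1ccccc1>>N#CC[N:2]1[C:8](C(F)(F)F)=[N:4][S:3][C@H:7]1c1ccccc1`, C7 of the imine carries a phenyl group and a hydrogen, N2 carries a cyanomethyl group, and C8 carries the trifluoromethyl group. In the other molecule of that reaction, N4 bears the formal positive charge and S3 the formal negative charge. The difluoromethyl member starts from `FC(F)C#[N+][S-]` and the same partner, `N#CC/N=C/c1ccccc1`. Where the trifluoromethyl group has its third fluorine, the difluoromethyl group has a hydrogen, and nothing else is altered.

Two bonds form, C8-N2 and S3-C7, while N2-C7 drops to a single bond and C8-N4 drops from a triple to a double bond. The product is a five-membered ring. The varied group sits directly on an atom that gains a bond. S3, the other atom of that molecule to gain one, lies two bonds from C8, through N4.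

What does the exchange of one atom on C8 do to the barrier? Does it reach the new bond at C8, the new bond at S3, or both? What follows is electronic energy at ωB97M-V/def2-TZVP on geometries from B3LYP-D3(BJ)/def2-SVP in the gas phase wherever nothing else is named, with each barrier counted from the separated molecules. In the calculation, from the difluoromethyl member to the trifluoromethyl member the barrier in electronic energy above the separated molecules at ωB97M-V/def2-TZVP//B3LYP-D3(BJ)/def2-SVP in the gas phase goes up by 1.5 kcal/mol, from -0.8 kcal/mol to 0.7 kcal/mol.

Now the two transition states. Charges are IAO charges and bond orders are Wiberg bond orders in the IAO basis, at B3LYP-D3(BJ)/def2-SVP. As for their position on the path, the transition state is early in both members. The group stands on C8. The bond to ask about next is C8-N2. The optimised structures have lengths of 2.03 Å for C8-N2 and 2.94 Å for S3-C7 at the transition state of the difluoromethyl member, and lengths of 2.04 Å for C8-N2 and 3.02 Å for S3-C7 at the transition state of the trifluoromethyl member. Across the reacting atoms of that bond and its neighbour, the two members are about the same in the C8-N2 distance, the charge on N2 and the charge on C7, all at the transition state.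

What of S3-C7, the other new bond? S3-C7 at the transition state of the trifluoromethyl member, 3.02 Å, is longer than that bond at the transition state of the difluoromethyl member, 2.94 Å. How is charge placed on the atoms C8 and S3? The charge on C8 at the transition state of the difluoromethyl member, 0.10 e, is more positive than that at the transition state of the trifluoromethyl member, 0.07 e, and the charge on S3 at the transition state of the difluoromethyl member, -0.06 e, is more negative than that at the transition state of the trifluoromethyl member, -0.02 e.

Where does each step end? Both members end in the ring as drawn, and the reaction energy in electronic energy between the separate, relaxed molecules of the two sides at ωB97M-V/def2-TZVP//B3LYP-D3(BJ)/def2-SVP in the gas phase for the trifluoromethyl member, -54.4 kcal/mol, is lower than that for the difluoromethyl member, -52.6 kcal/mol. For the same structures, the barrier in electronic energy above the separated molecules at B3LYP-D3(BJ)/def2-SVP in the gas phase for the difluoromethyl member, -6.6 kcal/mol, and that for the trifluoromethyl member, -5.7 kcal/mol, are about the same.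

Which way does the S3-C7 distance go with the barrier in this pair?

In this pair the lower barrier in electronic energy above the separated molecules at ωB97M-V/def2-TZVP//B3LYP-D3(BJ)/def2-SVP in the gas phase goes with the shorter S3-C7 distance at the transition state.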